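Let us start with what is on the board, the two molecules as drawn: `c1ccc([C:7]#[N+:1][S-:9])cc1` and `C[C:2](C1CC1)=[CH2:5]`. In the left-hand molecule a phenyl ring sits on C7, C7 is triply bonded to N1, and N1 is bonded to S9. The formal positive charge stands on N1 and the formal negative charge on S9. In the right-hand molecule the double bond C2-C5 joins two unlike ends: C2 carries a methyl group and a cyclopropyl ring, while C5 is a methylene end with its two hydrogens.

So each molecule offers two reacting ends, C7 and S9 on one side, C2 and C5 on the other. They can be joined in two ways, and that is our fork. On the substituted carbon at carbon path, C7-C2 forms and S9-C5 forms: `c1ccc([C:7]#[N+:1][S-:9])cc1.C[C:2](C1CC1)=[CH2:5]>>C[C@:2]1(C2CC2)[C:7](c2ccccc2)=[N:1][S:9][CH2:5]1`. Here C2 ends up bonded to C7, C5, the methyl group and the cyclopropyl ring. On the substituted carbon at sulfur path, C7-C5 forms and S9-C2 forms: `c1ccc([C:7]#[N+:1][S-:9])cc1.C[C:2](C1CC1)=[CH2:5]>>C[C@:2]1(C2CC2)[S:9][N:1]=[C:7](c2ccccc2)[CH2:5]1`. Here C2 ends up bonded to S9, C5, the methyl group and the cyclopropyl ring. In both, C2-C5 drops to a single bond and C7-N1 drops to a double bond. The drawn products, `C[C@@]1(C2CC2)CSN=C1c1ccccc1` and `C[C@@]1(C2CC2)CC(c2ccccc2)=NS1`, each hold a five-membered ring of three carbons, one nitrogen and one sulfur.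

We will speak of the new bonds in one currency: by bond order is meant the Wiberg bond order in the IAO basis, at B3LYP-D3(BJ)/def2-SVP. Now the open questions. How far have the two new bonds come at each transition state? Which pairing of ends has the lower barrier, and by how much? Do the two paths differ in how evenly the new bonds grow?

We take the substituted carbon at carbon path and walk up to its saddle point. The optimised structure has lengths of 2.28 Å for C7-C2 and 2.59 Å for S9-C5 at the transition state of the substituted carbon at carbon path. In bond order, the two forming bonds have made 31% of their change in bond order on average. How do the two bonds share that change? S9-C5 and C7-C2 are about equally far along at the transition state of the substituted carbon at carbon path.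

Now the same walk on the substituted carbon at sulfur path, where C5 meets C7 and C2 meets S9. Here the calculation finds lengths of 2.22 Å for C7-C5 and 2.90 Å for S9-C2 at the transition state of the substituted carbon at sulfur path. In bond order, the two forming bonds have made 25% of their change in bond order on average.

Next come the heights of the two saddle points. Both paths begin from the same two molecules. Unless the sentence names something else, read every energy as electronic energy at ωB97M-V/def2-TZVP on geometries from B3LYP-D3(BJ)/def2-SVP in the gas phase and every barrier as measured from the separated molecules. Setting the two paths next to each other, going from the substituted carbon at carbon path to the substituted carbon at sulfur path lowers the barrier in electronic energy above the separated molecules at ωB97M-V/def2-TZVP//B3LYP-D3(BJ)/def2-SVP in the gas phase by 1.6 kcal/mol, from 12.1 kcal/mol to 10.5 kcal/mol. The substituted carbon at sulfur path is favoured over the substituted carbon at carbon path, of the paths computed.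

What sets the two transition states apart? We can ask where each one sits along its path. The transition state is early in both paths. How evenly do the two new bonds grow on each path? In the calculation, the synchronicity at the transition state of the substituted carbon at carbon path, 0.94, is larger than that at the transition state of the substituted carbon at sulfur path, 0.84.

Then we look at the two products on the board. The reaction energy in electronic energy between the separate, relaxed molecules of the two sides at ωB97M-V/def2-TZVP//B3LYP-D3(BJ)/def2-SVP in the gas phase on the substituted carbon at carbon path, -47.9 kcal/mol, is higher than that on the substituted carbon at sulfur path, -52.0 kcal/mol. Next to these stands a second pair of barriers: the barrier in electronic energy above the separated molecules at B3LYP-D3(BJ)/def2-SVP in the gas phase on the substituted carbon at sulfur path, 5.1 kcal/mol, is lower than that on the substituted carbon at carbon path, 8.3 kcal/mol.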